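`C=C[N:3]=[N+:6]=[N-:4].COC(=O)C[C:2]#[C:1]C>>C=C[n:3]1[n:6][n:4][c:2](CC(=O)OC)[c:1]1C` is the vinyl member, and `C[N:3]=[N+:6]=[N-:4].COC(=O)C[C:2]#[C:1]C>>COC(=O)C[c:2]1[n:4][n:6][n:3](C)[c:1]1C` is the methyl member.

The pair shown is made of two reactions of a single class: each time, from left to right as drawn, a 1,3-dipolar cycloaddition of an azide to an alkyne.

The same alkyne stands on the left-hand side of both reactions: C1 and C2 are joined by a triple bond, C1 carries a methyl group, and C2 carries a methylene group that leads on to the ester group. Its partner on that side is an azide, a chain of three nitrogens with N6 in the middle and N3 and N4 at the ends. On the right-hand side of each reaction stands one molecule with a ring of five atoms, running N3, N6, N4, C2, C1. The bonds that the right-hand side has and the left-hand side has not are N3-C1 and N4-C2. Every pair of atoms bonded on the left stays bonded on the right, but C1-C2 is a triple bond on the left and a ring bond on the right, and N3-N6 and N6-N4 are double bonds on the left and ring bonds on the right. The one group that differs is the group on N3: vinyl in the vinyl member, methyl in the methyl member. On the left-hand side it sits on the azide end that takes up N3-C1; on the right-hand side it sits on the ring atom N3, next to C1 and N6.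

The reaction energies compared are electronic ones, for the gas phase; the structures of reactants and products were optimised once, at B3LYP-D3(BJ)/def2-SVP, and both levels use them; both reaction energies are defined alike: the difference between the separate, relaxed molecules of the two sides, with the left-hand side subtracted; a difference of 1.0 kcal/mol or less is too close to call; above that, the lower reaction energy is the more negative or less positive one.

For the reaction energy at B3LYP/def2-SVP the calculation returns -65.7 kcal/mol for the vinyl member and -69.5 kcal/mol for the methyl member; the methyl member's reaction energy is the lower of the two, by 3.8 kcal/mol.

The reaction energies at B3LYP-D3(BJ)/def2-SVP are -73.0 kcal/mol (the vinyl member) and -76.7 kcal/mol (the methyl member); the difference comes to 3.7 kcal/mol, and the lower value belongs to the methyl member.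

The difference, the methyl member's reaction energy less the vinyl member's, is what a formal exchange would cost or give: the methyl member's reaction forwards together with the vinyl member's backwards.

The shifts from B3LYP/def2-SVP to B3LYP-D3(BJ)/def2-SVP are -7.3 kcal/mol (the vinyl member) and -7.2 kcal/mol (the methyl member); the difference reads -3.8 kcal/mol at B3LYP/def2-SVP and -3.7 kcal/mol at B3LYP-D3(BJ)/def2-SVP and so changes by 0.1 kcal/mol.

In this class, where 697 pairs of 504 reactions are counted, the median shift of a reaction energy is 6.4 kcal/mol in size, the median change of a difference 0.5 kcal/mol; eight in ten differences change by 1.0 kcal/mol or less; a lower member is named at B3LYP/def2-SVP in 446 pairs; at B3LYP-D3(BJ)/def2-SVP that member stays lower in 388, gives way in 4, and the call is too close in 54; the pairs counted for the class include this pair.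

In the case of one more pair from this class, carry the difference at B3LYP/def2-SVP over unchanged; eight times out of ten the difference at B3LYP-D3(BJ)/def2-SVP lies within 1.0 kcal/mol of that; the ranking is kept in 388 of 446 ranked pairs; single reaction energies are shifted at least twice as much, 6.4 kcal/mol against 0.5 kcal/mol in the median; the 1.0 kcal/mol reflects how the differences scatter, not how accurate either level is.

This pair's own difference changes by 0.1 kcal/mol between the two settings, within the rule's 1.0 kcal/mol; the ranking is the same both times: the methyl member lies lower at B3LYP/def2-SVP and at B3LYP-D3(BJ)/def2-SVP.

How often such an estimate holds was counted on some computed cases of the class; for further cases it may hold less often.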